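Question: how high is the barrier of the exo ring closure `C/[CH:9]=[CH:2]/[CH:1]=[CH2:7].O=C1OC[CH:6]=[CH:8]1>>C[C@@H:9]1[CH:2]=[CH:1][CH2:7][C@H:6]2COC(=O)[C@@H:8]12`, and what does its transition state look like?

A forecaster was given only the drawn structures, the list of bonds that change, the method and the medium; no computed energy, length or bond order was in view. What anyone can read off the drawing is this. Partner A is `[CH2:7]=[CH:1]/[CH:2]=[CH:9]/C`, which bears C1, C2, C7 and C9, and partner B is `O=C1[CH:8]=[CH:6]CO1`, which bears C6 and C8. C9 carries the methyl group and C7 is the bare methylene end of the four-carbon chain. In the five-membered lactone ring, C8 stands next to the carbonyl carbon and C6 one position further on. C7-C6 forms and C9-C8 forms, so a new ring closes. C7-C1, C2-C9 and C6-C8 each drop to a single bond, and C1-C2 rises to a double bond.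

The forecaster reasoned that the ester group would draw electron density from C6 above all, and that the low empty orbital of the lactone should weigh heaviest there. It reasoned that the methyl group would push density into the chain, and that the filled orbital should be largest at C7. The C7-C6 contact was therefore expected to be the tighter of the two, and the forecaster thought that C9-C8 would stay longer. For the barrier, the forecaster argued that a single ester group should help only moderately, and that the open chain would have to pay for reaching a cisoid shape. The forecaster pictured both new bonds as still long and the double bonds as only partly disturbed, so the saddle point should lie early.

Now the calculation, beginning with geometry. The reacting atoms form a ring of six atoms at the exo saddle point, and the path runs in one stage. The optimised structure has C7-C6 at 2.11 Å at the transition state. On this contact, the forecast of 2.18 Å for C7-C6 came out 0.07 Å too long, which counts as a hit. The other contact appears with C9-C8 at 2.41 Å. The forecast of 2.42 Å for C9-C8 came out 0.01 Å too long, which counts as a hit.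

The next question is how high the saddle point stands. For the energies, the level is ωB97M-V/def2-TZVP//B3LYP-D3(BJ)/def2-SVP in the gas phase and the energies are given in electronic energy with zero-point energy, unless something else is named; a barrier is counted from the separated molecules. The climb comes out as a 21.3 kcal/mol barrier in electronic energy with zero-point energy above the separated molecules at ωB97M-V/def2-TZVP//B3LYP-D3(BJ)/def2-SVP in the gas phase. Regarding this height, the blind forecast of 21.0 kcal/mol for the barrier in electronic energy with zero-point energy above the separated molecules at ωB97M-V/def2-TZVP//B3LYP-D3(BJ)/def2-SVP in the gas phase came out 0.3 kcal/mol too low, which counts as a hit.

What remains is how far the bonds have come. As a convention, charges are IAO charges and bond orders are Wiberg bond orders in the IAO basis, at B3LYP-D3(BJ)/def2-SVP. In these terms C7-C6 stands at 43% of its change in bond order at the transition state, and C9-C8 stands at 28% of its change in bond order. On average the two forming bonds stand at 36% of their change in bond order. As to the position on the path, the blind forecast that the transition state would be early holds: this is an early transition state.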